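What happens to the atoms in this step, and how does its barrier differ between two kinds of calculation?

Start from the drawing: `C/[N:3]=[N+:1](\C)[N-:4]C(=O)C(F)(F)F.C1CC1[CH:9]=[CH2:7]>>C[N:3]1[N:1](C)[N:4](C(=O)C(F)(F)F)[C@H:9](C2CC2)[CH2:7]1`. As drawn, from left to right, this step is a 1,3-dipolar cycloaddition of an azimine to an alkene.

Look at the groups on the reacting atoms. The azimine is a chain of three nitrogens: N3, N1 and N4. N3 stands at one end, carries a methyl group and is joined to the central N1 by a double bond. N1 carries the formal positive charge and a second methyl group. N4 stands at the other end and carries the formal negative charge and a trifluoroacetyl group: the carbonyl carbon sits directly on N4, and that carbon bears the trifluoromethyl group. The other molecule is an alkene with C7-C9 as its double bond. C7 is a methylene end with two hydrogens, and C9 carries one hydrogen and a cyclopropyl group.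

Now the changes. Two bonds form: N3-C7 joins the azimine's end at N3 to the methylene end of the alkene, and N4-C9 joins the end bearing the trifluoroacetyl group to the carbon bearing the cyclopropyl group. N3-N1 drops to a single bond, and C7-C9 drops to a single bond. N1-N4 is drawn as a single bond on both sides of the arrow. As drawn, no bond breaks, and the cyclopropyl group stands unopened in the product. At the saddle point the reacting atoms form a ring of five atoms, and the shape is endo.

The product has a new saturated ring of three nitrogens and two carbons and carries no formal charges. N3 and N1 keep their methyl groups, N4 its trifluoroacetyl group and C9 its cyclopropyl group, and C9 is a stereocentre as drawn.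

The geometries come from B3LYP-D3(BJ)/def2-SVP; the barriers, electronic energies in the gas phase, count from the separated molecules. From B3LYP/def2-SVP to B3LYP-D3(BJ)/def2-SVP this step's barrier goes from 14.4 kcal/mol to 4.0 kcal/mol: by -10.4 kcal/mol. The class's own record, 154 steps computed alike: a median move of -10.3 kcal/mol, eight of ten from -11.6 kcal/mol to -8.5 kcal/mol: this step lies inside that span. Add the class's median to a barrier at B3LYP/def2-SVP: in eight of ten or more of these steps the sum lay within 1.8 kcal/mol of the barrier at B3LYP-D3(BJ)/def2-SVP; on a next step of the class allow for as much. For this step the sum is 4.1 kcal/mol and the barrier at B3LYP-D3(BJ)/def2-SVP 4.0 kcal/mol: 0.1 kcal/mol apart, within the allowance. This step's barrier is better taken from ωB97M-V/def2-TZVP, which on the same geometries gives 11.1 kcal/mol.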